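In `O=[C:8]=[CH:2]F.C[CH:9]=[O:6]>>C[C@H:9]1[C@@H:2](F)[C:8](=O)[O:6]1`, a fluorine and a hydrogen sit on C2, and a methyl group and a hydrogen sit on C9. The step drawn here, read from left to right, is a [2+2] cycloaddition of a ketene with a carbonyl compound to a beta-lactone.

What stands on each side? On the left are fluoroketene, `O=[C:8]=[CH:2]F`, in which C2 is double-bonded to C8 and C8 is double-bonded to the ketene oxygen, and acetaldehyde, `C[CH:9]=[O:6]`, in which C9 is double-bonded to O6. On the right is one molecule, `C[C@@H]1OC(=O)[C@@H]1F`, with a four-membered ring of three carbons and one oxygen.

Which bonds are new? C2-C9 forms, and C8-O6 forms.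

What becomes of the double bonds at these atoms? C2-C8 drops to a single bond, and C9-O6 drops to a single bond. No bond is lost outright.

What do the ring atoms carry on the product side? C8 is the carbonyl carbon of the lactone. C2 and C9 each bear four different groups, and the drawing fixes the configuration of each.

The comparison is of electronic energies in the gas phase; one set of geometries, optimised at B3LYP-D3(BJ)/def2-SVP, serves both levels; by reaction energy is meant the difference between the separate, relaxed molecules of the two sides. For this step the calculation gives a reaction energy of -44.4 kcal/mol at M06-2X/def2-TZVP and of -45.3 kcal/mol at ωB97M-V/def2-TZVP; that is a shift of -0.9 kcal/mol. Among the 383 steps counted for this class, shifts run from -2.2 kcal/mol to -1.2 kcal/mol in eight cases of ten, with a median of -1.7 kcal/mol; this step is among those counted and lies over that span. As to a further step of the class, take 1.7 kcal/mol off the value at M06-2X/def2-TZVP, and the result estimates its reaction energy at ωB97M-V/def2-TZVP; the margin is 0.5 kcal/mol, as far as that span reaches from the median; such a margin covers the move from one level to the other and says nothing of the error left at the second. Worked on this step, -44.4 kcal/mol less 1.7 kcal/mol makes -46.1 kcal/mol, where ωB97M-V/def2-TZVP gives -45.3 kcal/mol; the difference, 0.8 kcal/mol, is outside the margin.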